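Start with what sits on the reacting atoms, and read it off the drawing: `C[C:7](=[O:4])[SiH2:6]c1ccc([N+](=O)[O-])cc1>>C[C:7][O:4][SiH2:6]c1ccc([N+](=O)[O-])cc1`. As drawn, from left to right, this step is a 1,2-shift of silicon from carbon to oxygen in an acylsilane. What is the molecule on the left? It is an acylsilane, and its three reacting atoms are O4, C7 and Si6. C7 is the carbonyl carbon, double-bonded to O4; it also carries a methyl group, and its third neighbour is Si6. What does Si6 hold besides C7? You count two hydrogens and a benzene ring, and that ring bears a nitro group para to silicon. Now turn to the right side. What is that molecule? It is a siloxycarbene: C7 has two neighbours, the methyl group and O4, and carries no hydrogen. Counting a double bond as two, you find four bonds at C7 on the left and two on the right. O4 has one neighbour on the left; on the right it has two, C7 and Si6. Which bonds are new, and which are gone? Si6-O4 is the new bond. Si6-C7 breaks. C7-O4 drops to a single bond. Both levels are run on one set of geometries, from B3LYP-D3(BJ)/def2-SVP; all energies are electronic energies in the gas phase; a reaction energy is the difference between the reactant and the product, each at its lowest located minimum. From B3LYP-D3(BJ)/def2-SVP to B3LYP-D3(BJ)/def2-TZVP this step's reaction energy goes from 33.1 kcal/mol to 29.4 kcal/mol: the reaction energy shifts by -3.7 kcal/mol. Within the class, over 105 counted steps, the median shift is -3.7 kcal/mol and eight of ten fall between -4.2 kcal/mol and -3.3 kcal/mol; this step is among those counted and lies inside that span. With a further step of this class in hand, its reaction energy at B3LYP-D3(BJ)/def2-SVP less 3.7 kcal/mol stands for the one at B3LYP-D3(BJ)/def2-TZVP, usually to within 0.5 kcal/mol, that span's farthest reach from its median; such a margin covers the move from one level to the other and says nothing of the error left at the second. Worked on this step, 33.1 kcal/mol less 3.7 kcal/mol makes 29.4 kcal/mol: the value at B3LYP-D3(BJ)/def2-TZVP, to the tenth.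

How often such an estimate holds was counted on some computed cases of the class; for further cases it may hold less often.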